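For the step `[BH3-:4][NH3+:1].C1COC([CH:7]=[O:3])O1>>[BH2:4][NH2:1].C1COC([CH2:7][OH:3])O1`, which bonds are made and broken, and where does the computed barrier stand in its class? As drawn, from left to right, this step is a transfer of two hydrogens from an amine borane to a carbonyl group. Two bonds have to be made, H1-O3 and H4-C7, and two have to be broken, H1-N1 and B4-H4. The amine borane has B4 joined to N1 by a single bond, with a formal negative charge on B4 and a formal positive charge on N1; each of these atoms bears three hydrogens, H4 on B4 and H1 on N1 among them. The carbonyl partner is an aldehyde: C7 bears one hydrogen, is double-bonded to O3, and is joined to a carbon of a five-membered ring, a carbon that stands between the two ring oxygens. C7-O3 drops to a single bond, and C7 becomes the carbon of a hydroxymethyl group with O3 as its hydroxyl oxygen. In the other product, B4 and N1 bear two hydrogens each and no formal charge. Barriers are told in electronic energy, at B3LYP-D3(BJ)/def2-SVP; every structure stays as optimised in the gas phase; a solvent model changes the energy alone; as its zero a barrier has the separated molecules. For this step a barrier of 2.3 kcal/mol in a conductor-like polarizable continuum model of acetonitrile stands beside one of 3.6 kcal/mol in the SMD (solvation model based on density) continuum model of acetonitrile; the shift with the change of model is +1.3 kcal/mol. Taking the 292 counted steps of the class together, the shift of the barrier has +1.4 kcal/mol as its median and +1.1 kcal/mol to +1.6 kcal/mol as the span of eight in ten; this step belongs to those counted and lies within that span. When a further step of the class is taken up, the estimate of the barrier in the SMD model of acetonitrile is the value in the conductor-like model of acetonitrile plus 1.4 kcal/mol; that estimate has a margin of 0.3 kcal/mol, the span's greatest distance from the median; the margin is on the shift alone, not on how true either model is. On the present step 2.3 kcal/mol plus 1.4 kcal/mol comes out at 3.7 kcal/mol; computed in the SMD model of acetonitrile, the barrier is 3.6 kcal/mol, so that 0.1 kcal/mol lies between the two, inside the margin; the barrier in the conductor-like model of acetonitrile, left as it is, lies 1.3 kcal/mol from the value computed in the SMD model of acetonitrile. On the same geometries the more reliable ωB97M-V/def2-TZVP puts this step's gas-phase barrier 7.1 kcal/mol higher than B3LYP-D3(BJ)/def2-SVP does.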